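`[F:5][C:3][Cl:8].C[SiH:9](C)C1CC1`

How far has H9 left Si9 at the saddle point of this step?

I start from the drawing: `[F:5][C:3][Cl:8].C[SiH:9](C)C1CC1>>C[Si:9](C)(C1CC1)[C@@H:3]([F:5])[Cl:8]`. The step drawn here, read from left to right, is an insertion of a singlet carbene into the Si-H bond of a hydrosilane. Partner A is `[F:5][C:3][Cl:8]`, which bears C3, F5 and Cl8, and partner B is `C[SiH:9](C)C1CC1`, which bears H9 and Si9.

I read the left side. C3 carries only F5 and Cl8. Si9 carries two methyl groups, a cyclopropyl group and H9. On the right, C3 carries four groups: Si9, the former H9, F5 and Cl8. The cyclopropyl group stays untouched. Two bonds form, C3-Si9 and C3-H9. One bond breaks, Si9-H9. H9 therefore moves from Si9 to C3. Both new bonds end on C3. I now have three bonds to follow.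

My questions are plain. How long are these bonds at the saddle point? How far has each come? Which partner gives electrons? How high is the climb, and where does the step end?

Lengths come now. The optimised structure has 2.33 Å for C3-Si9 and 1.70 Å for C3-H9 and 1.56 Å for Si9-H9 at the transition state. I want the ends of the path beside that. At the start I note Si9-H9 at 1.50 Å at the reactant end of the path. At the finish I note C3-Si9 at 1.92 Å at the product end of the path and C3-H9 at 1.10 Å.

I turn to bond orders. By bond order is meant the Wiberg bond order in the IAO basis, by charge the IAO charge, at B3LYP-D3(BJ)/def2-SVP. Do the two new bonds differ? The bond order of C3-Si9 at the transition state, 0.32, and that of C3-H9, 0.34, are about the same. And the bond that breaks? I find Si9-H9 with a bond order of 0.58 at the transition state. For the halogens on C3, I find F5-C3 with a bond order of 1.07 and C3-Cl8 with a bond order of 1.10.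

Now progress. C3-Si9 has made 38% of its change in bond order. Next comes H9, the atom I began with. Si9-H9 has made 35% of its change in bond order, and C3-H9 has made 35% of its change in bond order. Si9-H9 and C3-H9 are about equally far along at the transition state. On average the three forming and breaking bonds stand at 36% of their change in bond order at the transition state. Where on the path does this place the saddle point? The saddle point is early, and the path has a single stage.

Now the electrons. Which way do they go? Partner B has given up 0.22 e of charge at the transition state. What do the frontier orbitals say? The gap from the HOMO of partner B to the LUMO of partner A at B3LYP-D3(BJ)/def2-SVP, 4.7 eV, is smaller than the gap from the HOMO of partner A to the LUMO of partner B at B3LYP-D3(BJ)/def2-SVP, 8.9 eV.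

I come to the height. The setting, unless another is named: free energy (low modes after Grimme, 1 M), ωB97M-V/def2-TZVP//B3LYP-D3(BJ)/def2-SVP, the gas phase, with a barrier measured from the complex of the two partners. For the climb, the calculation gives an 8.2 kcal/mol barrier above the complex of the two partners, in free energy (low modes after Grimme, 1 M) at ωB97M-V/def2-TZVP//B3LYP-D3(BJ)/def2-SVP in the gas phase. Where does the step end? The path closes with a -63.7 kcal/mol reaction energy between the minima at the two ends of the path, in free energy (low modes after Grimme, 1 M) at ωB97M-V/def2-TZVP//B3LYP-D3(BJ)/def2-SVP in the gas phase.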